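The bonds to be made and broken are named by the atom labels of the reaction `C/[CH:4]=[CH:2]\C.[H]/N=[C:5](/C)[NH2:1]>>[H]/N=[C:5](/C)[C@H:2](C)[C@H:4](C)[NH2:1]`. Sorted by what happens to the bonds, this step stands with steps that start from two molecules, from a public data set, recomputed at one level, in which likewise a carbon-carbon bond forms, a carbon-nitrogen bond forms, a carbon-nitrogen bond breaks and a carbon-carbon double bond becomes a single bond. In the steps of one class the same bonds change and the same ones share an atom; the members have at most 10 non-hydrogen atoms.

The alkene `C/[CH:4]=[CH:2]\C` has four carbons in a chain, and its double bond C4-C2 joins two carbons that each bear one hydrogen and one methyl group, the two methyl groups standing cis. The amidine `[H]/N=[C:5](/C)[NH2:1]` is acetamidine: its carbon C5 bears a methyl group, a double bond to an imine nitrogen that carries one hydrogen, and a single bond to the amino nitrogen N1. Two bonds form: C5-C2 joins the amidine carbon to one alkene carbon, and N1-C4 joins the amino nitrogen to the other alkene carbon. C5-N1 breaks, and C4-C2 drops to a single bond. At the saddle point C5, C2, C4 and N1 make up a ring of four atoms. The product `[H]/N=[C:5](/C)[C@H:2](C)[C@H:4](C)[NH2:1]` is an open chain in which C5 bears C2 in place of N1, C4 bears the amino group, and C2 and C4 are both stereocentres.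

Both barriers count from the separated molecules, at B3LYP-D3(BJ)/def2-SVP in the gas phase, with geometries and harmonic frequencies of that level; in this class two molecules meet at the saddle point. To the electronic barrier is added the change in zero-point energy, the energy that a molecule's vibrations keep even at absolute zero. A correction of +0.6 kcal/mol leads from this step's barrier of 58.2 kcal/mol in electronic energy to 58.8 kcal/mol with zero-point energy. 210 steps of the class are counted: their median correction is +1.1 kcal/mol, and four of five run from +0.3 kcal/mol to +1.9 kcal/mol; this step's correction lies inside that range. For a further step of the class: its electronic barrier plus 1.1 kcal/mol, margin 0.8 kcal/mol: enough in at least four of five counted steps. Checked on this step itself: 59.3 kcal/mol from the rule, 58.8 kcal/mol from the calculation, a distance of 0.5 kcal/mol, inside the margin.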